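`CC[c:6]1o[cH:3][cH:7][cH:8]1.C[N:2]=[O:5]`

The question is what exchanging the ethyl group on C6 of the furan for a methoxy group does to its cycloaddition with `C[N:2]=[O:5]`.

The two furans are `CC[c:6]1[cH:8][cH:7][cH:3]o1` and `CO[c:6]1[cH:8][cH:7][cH:3]o1`. In each, the varied group stands directly on C6, an atom that gains a bond. C6 lies beside the ring oxygen and is joined to C8. C3 lies on the other side of that oxygen, carries a hydrogen and is joined to C7. In the partner, N2 carries a methyl group and is double-bonded to O5. Two bonds form: C6-N2 and C3-O5. N2-O5, C6-C8 and C3-C7 drop to single bonds, and C8-C7 rises to a double bond. Everything else in the two reactions is drawn alike.

The forecaster reasoned that electrons would flow from the furan ring into the nitroso group. It reasoned that ethyl would be a weak donor. It expected methoxy on C6 to be a strong donor that would stabilise positive character at that carbon. The forecaster concluded that the methoxy member would have the clearly lower barrier. It expected a clear gap between the two barriers.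

What follows is electronic energy at ωB97M-V/def2-TZVP on geometries from B3LYP-D3(BJ)/def2-SVP in the gas phase wherever nothing else is named, with each barrier counted from the separated molecules. Each member's transition state is the exo one; the endo paths are not compared here. On the order of the pair, the blind forecast that the methoxy member would have the lower barrier holds: the barrier in electronic energy above the separated molecules at ωB97M-V/def2-TZVP//B3LYP-D3(BJ)/def2-SVP in the gas phase for the ethyl member, 22.1 kcal/mol, is higher than that for the methoxy member, 20.2 kcal/mol. The blind forecast of 4.0 kcal/mol for the gap by which the methoxy member would lie below the other, both barriers taken in electronic energy above the separated molecules at ωB97M-V/def2-TZVP//B3LYP-D3(BJ)/def2-SVP in the gas phase, came out 2.1 kcal/mol too large. Set side by side, the barrier in electronic energy above the separated molecules at ωB97M-V/def2-TZVP//B3LYP-D3(BJ)/def2-SVP in the gas phase of the methoxy member lies 1.9 kcal/mol below that of the ethyl member.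

The next matter is the transition state of each member. The group stands on C6. The bond to ask about is C6-N2, then its partner C3-O5. Bond orders are Wiberg bond orders in the IAO basis, at B3LYP-D3(BJ)/def2-SVP. C6-N2 is further along than C3-O5 at the transition state of the ethyl member, and C6-N2 is further along than C3-O5 at the transition state of the methoxy member. Bond by bond, the two members are about the same in the C6-N2 distance, the C3-O5 distance, the share of its change in bond order that C6-N2 has made and the share of its change in bond order that C3-O5 has made, all at the transition state. On the position of the saddle point along the path, the transition state is central in both members.

The step ends at the drawn products, `CC[C@]12C=C[C@H](ON1C)O2` and `CO[C@]12C=C[C@H](ON1C)O2`. For these two, the reaction energy in electronic energy between the separate, relaxed molecules of the two sides at ωB97M-V/def2-TZVP//B3LYP-D3(BJ)/def2-SVP in the gas phase for the methoxy member, -10.1 kcal/mol, is lower than that for the ethyl member, -6.7 kcal/mol. Back at the barriers, the calculation has one further pair: the barrier in electronic energy above the separated molecules at B3LYP-D3(BJ)/def2-SVP in the gas phase for the methoxy member, 14.4 kcal/mol, is lower than that for the ethyl member, 16.6 kcal/mol.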